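What can be read off the drawings alone? In `CC[C:3]#[N+:1][N-:4]C` an ethyl group sits on C3 and a methyl group on N4, with N1 between them. In `Cl[C:7]#[CH:5]` the chlorine sits on C7, and C5 carries only a hydrogen. C3-C5 forms and N4-C7 forms, and the reacting atoms make a ring of five atoms that becomes `CCc1cc(Cl)n(C)n1`.

How high should the climb be? The forecaster reasoned that the dipole is a reactive species of high energy, made somewhat nucleophilic by its two alkyl groups. It thought the chlorine would make the small alkyne a good acceptor. The barrier was therefore expected to be moderate. The forecaster argued that the reaction should release a great deal of energy, since two pi bonds would become two sigma bonds and the energy-rich dipole and alkyne would be consumed.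

A barrier means nothing until its convention is fixed: barriers are counted from the separated molecules; unless something else is named they are given in electronic energy, in the gas phase, at ωB97M-V/def2-TZVP//B3LYP-D3(BJ)/def2-SVP. Under that convention the saddle point stands at a barrier of 6.9 kcal/mol in electronic energy above the separated molecules at ωB97M-V/def2-TZVP//B3LYP-D3(BJ)/def2-SVP in the gas phase. On the height, the blind forecast of 9.0 kcal/mol for the barrier in electronic energy above the separated molecules at ωB97M-V/def2-TZVP//B3LYP-D3(BJ)/def2-SVP in the gas phase lies 2.1 kcal/mol over the calculated value. The blind forecast of -75.0 kcal/mol for the reaction energy in electronic energy between the separate, relaxed molecules of the two sides at ωB97M-V/def2-TZVP//B3LYP-D3(BJ)/def2-SVP in the gas phase lies 43.8 kcal/mol over the calculated value.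

What does the kind of energy do to this number? With the vibrations at rest counted in, going from electronic energy to electronic energy with zero-point energy at B3LYP-D3(BJ)/def2-SVP in the gas phase moves the barrier, counted from the separated molecules, by 0.6 kcal/mol, which counts as about the same. The enthalpy of activation is the difference in heat content between the saddle point and the starting molecules, thermal terms included. For this step, going from electronic energy to enthalpy at B3LYP-D3(BJ)/def2-SVP in the gas phase moves the barrier, counted from the separated molecules, by 0.1 kcal/mol, which counts as about the same. The free energy is the next thing to know, and here going from electronic energy to free energy (harmonic, 1 atm) at B3LYP-D3(BJ)/def2-SVP in the gas phase raises the barrier, counted from the separated molecules, by 11.3 kcal/mol. With the low modes treated separately and the standard state changed, the calculation arrives at a barrier of 16.7 kcal/mol in free energy (low modes after Grimme, 1 M) above the separated molecules at ωB97M-V/def2-TZVP//B3LYP-D3(BJ)/def2-SVP in the gas phase.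

Does the number depend on the method? On the same geometries, the barrier in electronic energy above the separated molecules in the gas phase, always with the saddle point and the minima on both sides as optimised at B3LYP-D3(BJ)/def2-SVP, comes to 3.8 kcal/mol at B3LYP-D3(BJ)/def2-SVP, 6.1 kcal/mol at B3LYP-D3(BJ)/def2-TZVP, 5.4 kcal/mol at M06-2X/6-31G(d), 3.3 kcal/mol at PBE0-D3(BJ)/def2-SVP and 6.9 kcal/mol at ωB97M-V/def2-TZVP. And the surroundings? For the polar medium, going from the gas phase to the SMD (solvation model based on density) continuum model of acetonitrile at B3LYP-D3(BJ)/def2-SVP, in electronic energy, moves the barrier, counted from the separated molecules, by 0.2 kcal/mol, which counts as about the same. For the other medium, going from the gas phase to the SMD (solvation model based on density) continuum model of toluene at B3LYP-D3(BJ)/def2-SVP, in electronic energy, moves the barrier, counted from the separated molecules, by 0.1 kcal/mol, which counts as about the same.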